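Let us put the drawing on the board: `Fc1cc(F)cc([C:3]#[N+:4][CH2-:6])c1.COC(=O)[C:8]#[N:2]>>COC(=O)[C:8]1=[N:2][CH2:6][N:4]=[C:3]1c1cc(F)cc(F)c1`. Here partner A is `[CH2-:6][N+:4]#[C:3]c1cc(F)cc(F)c1`, which bears C3, N4 and C6, and partner B is `COC(=O)[C:8]#[N:2]`, which bears N2 and C8. On partner A, C3 carries a phenyl ring with two fluorine atoms on it, N4 stands between C3 and C6 with a formal positive charge, and C6 is a methylene end with a formal negative charge. On partner B, C8 carries the ester group and is linked to N2, which has no other group on it. On the right we see a five-membered ring. Tracing it round, we pass from C3 to C8, on to N2, then C6, then N4 and back to C3. Two bonds form, C3-C8 and C6-N2, and none breaks. C8-N2 and C3-N4 are each drawn triple on the left and double on the right. The step drawn here, read from left to right, is a 1,3-dipolar cycloaddition of a nitrile ylide to a cyano group.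

We fix our terms now, ahead of the questions: by bond order is meant the Wiberg bond order in the IAO basis, by charge the IAO charge, at B3LYP-D3(BJ)/def2-SVP. Which partner gives electrons to which? How far have the two new bonds come at the saddle point, and does the path pause anywhere on the way? How high is the barrier, and where does the step end?

We take the electrons to begin with. Two pairings of orbitals are open to us, the HOMO of each partner with the LUMO of the other. The gap from the HOMO of partner A to the LUMO of partner B at B3LYP-D3(BJ)/def2-SVP, 3.7 eV, is smaller than the gap from the HOMO of partner B to the LUMO of partner A at B3LYP-D3(BJ)/def2-SVP, 7.0 eV. What do the charges do on the way to the saddle point? At C6 of partner A we read a charge of -0.25 e on C6 at the reactant end of the path and a charge of -0.15 e on C6 at the transition state. At N2 of partner B, the other end of that new bond, we read a charge of -0.20 e on N2 at the reactant end of the path and a charge of -0.27 e on N2 at the transition state.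

Now the saddle point itself. The optimised structure has C3-C8 at 2.25 Å and C6-N2 at 2.36 Å. The path then ends with C3-C8 at 1.50 Å at the product end of the path and C6-N2 at 1.45 Å. How far has each new bond come in bond order? Here the bond order of C3-C8 at the transition state, 0.25, and that of C6-N2, 0.23, are about the same, and at the transition state, C3-C8 and C6-N2 are about equally far along. And two of the bonds that are there from the start? The saddle point holds a C8-N2 bond order of 2.59 at the transition state and a C6-N4 bond order of 1.52. On average the two forming bonds stand at 22% of their change in bond order. This is an early transition state, and the path runs in one stage.

That leaves the energies. Energies are given in electronic energy at ωB97X-D/def2-SVP//B3LYP-D3(BJ)/def2-SVP in the gas phase and a barrier is counted from the separated molecules, unless something else is named. The calculation gives a barrier of -0.1 kcal/mol at ωB97X-D/def2-SVP//B3LYP-D3(BJ)/def2-SVP in the gas phase, in electronic energy, above the separated molecules. Beside it stands a barrier of 7.9 kcal/mol at ωB97X-D/def2-SVP//B3LYP-D3(BJ)/def2-SVP in the gas phase, in electronic energy, above the complex of the two partners. The separated molecules first bind to a complex that lies 8.0 kcal/mol below them; the saddle point lies above that complex and below the separated molecules: hence the minus sign. The depth of the complex is no sharp number here: in a double-zeta basis close partners borrow each other's basis functions, and that lowers both the complex and the transition state by a few kcal/mol against the separated molecules. Where does the step end? It ends with a -74.0 kcal/mol reaction energy at ωB97X-D/def2-SVP//B3LYP-D3(BJ)/def2-SVP in the gas phase, in electronic energy, between the separate, relaxed molecules of the two sides.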